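What could the forecaster see, and what could it not? It saw the two structures, the bonds that change, the level, the medium and what was asked; it saw no number of the calculation. Drawn with labels, the step is `C[S@:1]([CH2:9][C:7](Cc1ccccc1)=[CH2:4])=[O:5]>>C[S:1][O:5][CH2:4][C:7](Cc1ccccc1)=[CH2:9]`. The step drawn here, read from left to right, is a [2,3]-sigmatropic rearrangement of an allylic sulfoxide or selenoxide (the Mislow-Evans type). On the left, S1 carries a methyl group, O5 and the methylene carbon C9. C9 is joined to C7, and C7 bears a benzyl group and a double bond to the terminal carbon C4. On the right, O5 sits between S1 and C4, and the double bond joins C7 to C9. By the drawing, C4-O5 forms and C9-S1 breaks. C7-C9 rises to a double bond, while C4-C7 and S1-O5 each drop to a single bond.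

What could be reasoned from that much? The forecaster pictured the electrons moving around a ring of five atoms in a single pericyclic event. The forecaster reasoned that the barrier should depend on that cyclic array and on the cost of stretching the sulfur-carbon bond. The forecaster thought that the benzyl group on C7 would play almost no part. The forecaster reasoned from rearrangements of the same class to a figure for the barrier. The forecaster guessed a length for each of C4-O5 and C9-S1 at the transition state. The forecaster argued that the two partial bonds should stay at comparable degrees of formation. The forecaster concluded that the transition state should be central.

A sceptic now wants each of these items answered by the calculation, one at a time. Does the path pass through any intermediate on its way across? The path runs in one stage, and its top has a single imaginary frequency of 271i cm-1.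

Next come the two distances, starting with the bond that has to break. How far does it stretch? The optimised structures have C9-S1 measuring 1.89 Å at the reactant end of the path and C9-S1 measuring 2.51 Å at the transition state. The forecast of 2.45 Å for C9-S1 was 0.06 Å too short, which counts as a hit.

The other distance belongs to the bond that has to form. The calculation has C4-O5 measuring 1.43 Å at the product end of the path and C4-O5 measuring 2.07 Å at the transition state. The forecast of 2.00 Å for C4-O5 was 0.07 Å too short, which counts as a hit.

Distances say nothing yet about cost, and any energy needs its terms stated. Unless the sentence names something else, read every energy as electronic energy at PBE0-D3(BJ)/def2-TZVP on geometries from B3LYP-D3(BJ)/def2-SVP in the gas phase and every barrier as measured from the minimum at the reactant end of the path. How high is the climb to that structure? The calculation places it at a barrier of 24.6 kcal/mol in electronic energy above the minimum at the reactant end of the path at PBE0-D3(BJ)/def2-TZVP//B3LYP-D3(BJ)/def2-SVP in the gas phase. The blind forecast of 25.0 kcal/mol for the barrier in electronic energy above the minimum at the reactant end of the path at PBE0-D3(BJ)/def2-TZVP//B3LYP-D3(BJ)/def2-SVP in the gas phase was 0.4 kcal/mol too high, which counts as a hit. And what separates the two ends of the path? The profile closes with a 5.1 kcal/mol reaction energy in electronic energy between the minima at the two ends of the path at PBE0-D3(BJ)/def2-TZVP//B3LYP-D3(BJ)/def2-SVP in the gas phase.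

That leaves the look of the transition state, and a further measure is needed for it. By bond order is meant the Wiberg bond order in the IAO basis, by charge the IAO charge, at B3LYP-D3(BJ)/def2-SVP. The three bonds that the drawing changes in order alone deserve a check of their own, and the calculation has a C7-C9 bond order of 1.46 at the transition state, a C4-C7 bond order of 1.44 and an S1-O5 bond order of 1.15.

Where does the charge sit on the atoms of the ring? Sulfur comes with 1.04 e on S1 at the reactant end of the path and 0.66 e on S1 at the transition state. Oxygen comes with -0.87 e on O5 at the reactant end of the path and -0.69 e on O5 at the transition state. The methylene carbon that leaves sulfur has -0.38 e on C9 at the reactant end of the path and -0.28 e on C9 at the transition state. The terminal carbon that receives oxygen has -0.28 e on C4 at the reactant end of the path and -0.17 e on C4 at the transition state.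

What remains is the state of the two bonds that form and break. The calculation has a C4-O5 bond order of 0.37 and a C9-S1 bond order of 0.34. Set against the two ends of the path, C4-O5 stands at 37% of its change in bond order, and C9-S1 stands at 58% of its change in bond order. At the transition state, C9-S1 is further along than C4-O5. In the motion over the top, C4-O5 makes up 72% of the stretching of the two forming and breaking bonds in the imaginary mode, while C9-S1 makes up 28% of the stretching of the two forming and breaking bonds in the imaginary mode. The two forming and breaking bonds have made 48% of their change in bond order on average at the transition state. On the position of the transition state along the path: the blind forecast that the transition state would be central holds: the saddle point is central.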